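`N#CC/C=[C:6]1\[CH2:8][C:2](=O)[O:9]1`

Two ring bonds have to go in this step: C8-C6 breaks and C2-O9 breaks. They lie opposite each other in the four-membered ring of `N#CC/C=[C:6]1\[CH2:8][C:2](=O)[O:9]1`, whose atoms are C6, C8, C2 and O9. C6 also carries the double bond that leads out of the ring to the chain with the cyano group, and C2 carries the carbonyl oxygen. The two ring bonds that remain hold the fragments: C8-C2 rises to a double bond, and O9-C6 rises to a double bond. Cutting the ring in this way gives two molecules, `N#CCC=[C:6]=[O:9]`, which keeps the chain with the cyano group, and `O=[C:2]=[CH2:8]`, which keeps the methylene end C8 and the former ring carbonyl.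

The saddle point and the minima on both sides were optimised at B3LYP-D3(BJ)/def2-SVP in the gas phase. How high does the saddle point of this ring cleavage stand above the ring, and what does each of the other levels make of the same set of geometries? A convention comes before the energies: unless something else is named, an energy here is an electronic energy at B3LYP-D3(BJ)/def2-SVP in the gas phase, and a barrier is counted from the reactant at its lowest located minimum. For the cleavage of the ring the calculation gives a barrier of 48.2 kcal/mol in electronic energy above the reactant at its lowest located minimum at B3LYP-D3(BJ)/def2-SVP in the gas phase. Single points on these geometries then yield a barrier of 53.3 kcal/mol in electronic energy above the reactant at its lowest located minimum at M06-2X/6-31G(d)//B3LYP-D3(BJ)/def2-SVP in the gas phase. With the other basis set the result is a barrier of 47.6 kcal/mol in electronic energy above the reactant at its lowest located minimum at M06-2X/6-311+G(d,p)//B3LYP-D3(BJ)/def2-SVP in the gas phase. The remaining level supplies a barrier of 52.8 kcal/mol in electronic energy above the reactant at its lowest located minimum at PBE0-D3(BJ)/def2-SVP//B3LYP-D3(BJ)/def2-SVP in the gas phase.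

What separates the two product molecules from the ring in energy? The geometry's own level has a reaction energy in electronic energy between the separate, relaxed molecules of the two sides at B3LYP-D3(BJ)/def2-SVP in the gas phase that comes to 30.1 kcal/mol. The single points lead to a reaction energy in electronic energy between the separate, relaxed molecules of the two sides at M06-2X/6-31G(d)//B3LYP-D3(BJ)/def2-SVP in the gas phase that comes to 36.1 kcal/mol. Next stands a reaction energy in electronic energy between the separate, relaxed molecules of the two sides at M06-2X/6-311+G(d,p)//B3LYP-D3(BJ)/def2-SVP in the gas phase that comes to 28.7 kcal/mol. The series closes with a reaction energy in electronic energy between the separate, relaxed molecules of the two sides at PBE0-D3(BJ)/def2-SVP//B3LYP-D3(BJ)/def2-SVP in the gas phase that comes to 37.7 kcal/mol.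

How does each barrier stand against that of the geometry's own level? In electronic energy in the gas phase, the change from B3LYP-D3(BJ)/def2-SVP to M06-2X/6-31G(d)//B3LYP-D3(BJ)/def2-SVP raises the barrier, counted from the reactant at its lowest located minimum, by 5.1 kcal/mol. In electronic energy in the gas phase, the change from B3LYP-D3(BJ)/def2-SVP to M06-2X/6-311+G(d,p)//B3LYP-D3(BJ)/def2-SVP moves the barrier, counted from the reactant at its lowest located minimum, by 0.6 kcal/mol, which counts as about the same. In electronic energy in the gas phase, the change from B3LYP-D3(BJ)/def2-SVP to PBE0-D3(BJ)/def2-SVP//B3LYP-D3(BJ)/def2-SVP raises the barrier, counted from the reactant at its lowest located minimum, by 4.6 kcal/mol.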